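In `N#C[C@@H:9]([CH3:1])[CH2:5][CH:6]=[O:8]>>N#C[CH:9]=[CH2:1].[OH:8][CH:6]=[CH2:5]`, O8-H1 has to form and C1-H1 and C9-C5 have to break: how high is the barrier to that, and how much does the figure depend on the kind of calculation?

In this step a hydrogen-oxygen bond forms, a carbon-carbon bond breaks, a carbon-hydrogen bond breaks, two carbon-carbon single bonds become double bonds and a carbon-oxygen double bond becomes a single bond; the steps of its class, steps that start from one molecule, taken from two public data sets and computed anew, all share this pattern of bonds between the same elements. Of a structure only the changing bonds, and which of them have an atom in common, decide on membership; 10 non-hydrogen atoms is the largest member's size.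

Let us read the structures. The reactant is an open-chain aldehyde. C6 is the aldehyde carbon, double-bonded to O8 and carrying one hydrogen. C5 is the methylene carbon next to it, and it is joined to C9, a stereocentre. C9 bears a cyano group, one hydrogen and the methyl group C1, and H1 is one of the three hydrogens on C1. At the saddle point the six reacting atoms O8, C6, C5, C9, C1 and H1 form a ring. H1 leaves C1 for O8, and the loss of C9-C5 splits the chain into two molecules. C1-C9 rises to a double bond, which gives acrylonitrile, with C1 as its methylene end and C9 no longer a stereocentre. C5-C6 rises to a double bond and C6-O8 drops to a single bond, which gives vinyl alcohol: C5 is now a methylene end, and C6 bears the new hydroxyl group.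

On geometries from B3LYP-D3(BJ)/def2-SVP throughout: electronic energies in the gas phase, with barriers from the minimum at the reactant end of the path. From M06-2X/def2-TZVP to ωB97M-V/def2-TZVP this step's barrier goes from 59.4 kcal/mol to 61.7 kcal/mol: by +2.3 kcal/mol. Eight of ten of the 32 steps of its class computed alike show a move between +1.1 kcal/mol and +2.7 kcal/mol, with a median of +2.1 kcal/mol: this step lies inside that span. For a next step of this class computed alike: add the class's median to the barrier at M06-2X/def2-TZVP and allow for 1.0 kcal/mol: in eight of ten or more of these steps the sum lay that near the barrier at ωB97M-V/def2-TZVP. With nothing added this step's barriers at M06-2X/def2-TZVP and at ωB97M-V/def2-TZVP lie 2.3 kcal/mol apart; with the median added the sum reads 61.5 kcal/mol and misses by 0.2 kcal/mol: within the allowance. This step is itself among the 32 steps counted.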